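The forecaster's first thought on seeing the structures was that the six-membered ring with its two nitrogen atoms should split into a conjugated diene and dinitrogen. What do the drawn structures themselves settle? In the labelled reactant, `COc1cccc([C@H:9]2[CH:2]=[CH:4][CH2:6][N:8]=[N:7]2)c1`, N7 is joined to C9 and N8 to C6, and the two nitrogen atoms are joined to each other by a double bond. C9 bears one hydrogen and the aryl group with its methoxy substituent, while C6 bears two hydrogens. The two bonds that break are C9-N7 and C6-N8. C9-C2 rises to a double bond, C4-C6 rises to a double bond, N8-N7 rises to a triple bond, and C2-C4 drops to a single bond. The aryl group stays on C9, at one end of the new carbon chain, and N8 and N7 leave as dinitrogen.

The drawing stops there, and the rest had to be estimated. The forecaster reasoned that the aryl group could delocalize developing radical or cationic character at C9. It expected C9-N7 to be clearly longer than C6-N8 at the saddle point. The forecaster argued that such stable products should make the reaction strongly exothermic, and that the saddle point should therefore come early. Both breaking bonds should then be only moderately stretched beyond their equilibrium lengths. The forecaster thought that the loss of dinitrogen should be thermally accessible but not spontaneous at room temperature, and that benzylic stabilization at C9 should trim the barrier somewhat.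

Three things now have to be known: how high the barrier is, how long the two breaking bonds are at the saddle point, and how far the step has gone there. Any energy needs a stated footing. Energies are given in electronic energy at ωB97M-V/def2-TZVP//B3LYP-D3(BJ)/def2-SVP in the gas phase, unless something else is named, and a barrier is counted from the reactant at its lowest located minimum.

What separates the two sides of the equation? For the overall change, the calculation gives a reaction energy in electronic energy between the separate, relaxed molecules of the two sides at ωB97M-V/def2-TZVP//B3LYP-D3(BJ)/def2-SVP in the gas phase that comes to -38.3 kcal/mol. That figure says nothing about the pass between them, so how high is the pass? The calculation arrives at a barrier in electronic energy above the reactant at its lowest located minimum at ωB97M-V/def2-TZVP//B3LYP-D3(BJ)/def2-SVP in the gas phase that comes to 13.1 kcal/mol. The blind forecast of 32.0 kcal/mol for the barrier in electronic energy above the reactant at its lowest located minimum at ωB97M-V/def2-TZVP//B3LYP-D3(BJ)/def2-SVP in the gas phase lies 18.9 kcal/mol over the calculated value.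

Is the structure at the top a genuine saddle point, and does anything lie between it and the two ends? The optimised structure has a single imaginary frequency of 494i cm-1, and the path has a single stage. Which bonds carry that motion? Of the stretching of the two breaking bonds in the imaginary mode, C9-N7 makes up 51%, and of the stretching of the two breaking bonds in the imaginary mode, C6-N8 makes up 49%.

Now the lengths, one bond at a time. Take C9-N7: the path starts with C9-N7 at 1.53 Å at the reactant end of the path and reaches C9-N7 at 1.95 Å at the transition state. The forecast of 2.12 Å for C9-N7 is 0.17 Å longer than the calculated value. The bond from the methylene end to nitrogen needs the same two numbers, and the path starts with C6-N8 at 1.50 Å at the reactant end of the path and reaches C6-N8 at 1.73 Å at the transition state. The forecast of 1.88 Å for C6-N8 is 0.15 Å longer than the calculated value and counts as a hit.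

A distance alone cannot say what has happened to the bonding, so a second measure has to stand beside it. The bond orders are of Wiberg's kind, in the IAO basis and the charges are IAO charges, at B3LYP-D3(BJ)/def2-SVP. With that measure in hand, the bond order of C6-N8 at the transition state, 0.66, is larger than that of C9-N7, 0.51. What of the bonds that change their order? The saddle point shows a bond order of 1.26 for C9-C2 at the transition state, a bond order of 1.22 for C4-C6 and a bond order of 2.34 for N8-N7. The other carbon-carbon bond that changes stands at a bond order of 1.61 for C2-C4.

Has charge moved on the atoms that lose these bonds? The carbon bearing the aryl group has -0.06 e on C9 at the reactant end of the path and -0.10 e on C9 at the transition state. The methylene carbon has -0.19 e on C6 at the reactant end of the path and -0.20 e on C6 at the transition state. For the nitrogen atoms, the values are -0.09 e on N8 at the reactant end of the path and -0.05 e on N8 at the transition state, then -0.10 e on N7 at the reactant end of the path and -0.08 e on N7 at the transition state.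

One question remains: where on the path does the saddle point stand for the step as a whole? C9-N7 has made 44% of its change in bond order, and C6-N8 has made 31% of its change in bond order. The two breaking bonds have made 38% of their change in bond order on average, and the calculation gives a synchronicity of 0.82 at the transition state. The blind forecast that the transition state would be early holds: the transition state is early.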